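We write the step on the board, `CN(C)C(=O)[C:9]1=[CH:3][CH2:7]N(C)[CH2:4]1>>CN(C)C(=O)[c:9]1[cH:3][cH:7]n(C)[cH:4]1.[H][H]`, and we begin where the forecaster began, with the structures and nothing else. The forecaster pictured six electrons moving round a cycle in one event. It reasoned that the two carbon-hydrogen bonds and the ring double bond would feed the new bonds in a single, fairly synchronous passage.

The step drawn here, read from left to right, is a loss of dihydrogen from a five-membered ring (a 1,4-elimination across the ring).

Let us read the drawing slowly. The drawn ring has five atoms, one of them a nitrogen with a methyl group. C4 and C7 are both bonded to that nitrogen. C9 bears the dimethylamide group and is bonded to C4. C3 is bonded to C7, and C3-C9 is the ring double bond as drawn. H7-C7 and C4-H4 break, and H7-H4 forms. C7-C3 and C9-C4 gain double-bond character, while C3-C9 drops to a single bond.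

The forecaster reasoned that two strong carbon-hydrogen bonds would have to stretch before the hydrogen-hydrogen bond was well formed. It judged that this stretching would be the price of the barrier. It guessed a value for that barrier from this cost. The forecaster thought the dimethylamide group on C9 would let H4 leave C4 marginally more easily. It reasoned that C7 would hold its hydrogen a little better, with the amine lone pair stabilizing that carbon, but this appeal to the lone pair is mistaken: it sits next to both C4 and C7 and weakens their carbon-hydrogen bonds. It guessed a length for each of the two breaking bonds, with the bond to C4 slightly the longer. The forecaster reasoned that bond breaking and bond making would be about equally advanced. It argued that the driving force of forming the pyrrole ring would balance the intrinsic barrier, so it expected a central transition state.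

Now we go to the calculation, and we take the geometry first. The calculation locates a saddle point with a single imaginary frequency of 1637i cm-1. The path has a single stage. In that mode, H7-H4 makes up 58% of the stretching of the three forming and breaking bonds in the imaginary mode. Of the remainder, H7-C7 makes up 21% of the stretching of the three forming and breaking bonds in the imaginary mode, and C4-H4 makes up 21% of the stretching of the three forming and breaking bonds in the imaginary mode.

We look at the C7 side of the ring. There we have H7-C7 at 1.12 Å at the reactant end of the path and then H7-C7 at 1.52 Å at the transition state. The forecast of 1.47 Å for H7-C7 is 0.05 Å shorter than the calculated value and counts as a hit.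

We cross the ring to the other carbon, where C4-H4 at 1.11 Å at the reactant end of the path gives way to C4-H4 at 1.47 Å at the transition state. The forecast of 1.50 Å for C4-H4 is 0.03 Å longer than the calculated value and counts as a hit. C4-H4 at the transition state, 1.47 Å, is shorter than H7-C7, 1.52 Å. The new bond shows H7-H4 at 1.11 Å at the transition state and then H7-H4 at 0.76 Å at the product end of the path.

Next we ask how far each bond has come.

The bond orders are of Wiberg's kind, in the IAO basis and the charges are IAO charges, at B3LYP-D3(BJ)/def2-SVP. The two breaking bonds carry a bond order of 0.46 for H7-C7 at the transition state and a bond order of 0.49 for C4-H4. The new bond carries a bond order of 0.40 for H7-H4. Around the ring we find a bond order of 1.22 for C7-C3, a bond order of 1.17 for C9-C4 and a bond order of 1.59 for C3-C9. Hydrogen by hydrogen, the charges run from H7 with a charge of 0.10 e at the reactant end of the path to H7 with a charge of -0.02 e at the transition state, and from H4 with a charge of 0.11 e at the reactant end of the path to H4 with a charge of 0.00 e at the transition state. On the carbons we read C7 with a charge of -0.13 e at the reactant end of the path and then C7 with a charge of -0.09 e at the transition state. The other carbon goes from C4 with a charge of -0.13 e at the reactant end of the path to C4 with a charge of -0.07 e at the transition state.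

Now we put the bonds on one scale. H7-H4 has covered 40% of the way to its product bond order. H7-C7 has covered 49% of the way to its product bond order, and C4-H4 has covered 47% of the way to its product bond order. H7-C7 and C4-H4 are about equally far along at the transition state. Along the path H7-C7 and C4-H4 change together, and along the path C4-H4 and H7-H4 change together. On average the three forming and breaking bonds stand at 45% of their change in bond order at the transition state. The blind forecast that the transition state would be central holds: this is a central transition state.

That leaves one question on the board: how high is the climb? The level is M06-2X/def2-TZVP//B3LYP-D3(BJ)/def2-SVP in the gas phase and the energies are given in electronic energy, unless something else is named; a barrier is counted from the reactant at its lowest located minimum. Going from the gas phase to a conductor-like polarizable continuum model of acetonitrile at B3LYP-D3(BJ)/def2-SVP, in electronic energy, lowers the barrier, counted from the reactant at its lowest located minimum, by 1.2 kcal/mol. Going from the gas phase to the SMD (solvation model based on density) continuum model of toluene at B3LYP-D3(BJ)/def2-SVP, in electronic energy, moves the barrier, counted from the reactant at its lowest located minimum, by 0.2 kcal/mol, which counts as about the same. In the calculation, keeping the structures of the saddle point and of the minima on both sides as B3LYP-D3(BJ)/def2-SVP gave them, the barrier in electronic energy above the reactant at its lowest located minimum in the gas phase is 44.7 kcal/mol at B3LYP-D3(BJ)/def2-SVP, 49.3 kcal/mol at B3LYP/6-31G(d), 45.7 kcal/mol at B3LYP-D3(BJ)/def2-TZVP, 48.8 kcal/mol at ωB97X-D/6-311+G(d,p) and 47.9 kcal/mol at M06-2X/def2-TZVP. The blind forecast of 49.0 kcal/mol for the barrier in electronic energy above the reactant at its lowest located minimum at M06-2X/def2-TZVP//B3LYP-D3(BJ)/def2-SVP in the gas phase lies 1.1 kcal/mol over the calculated value and counts as a hit.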